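Look at the two molecules as drawn before you think about any energy. The first partner is `[H]/[N:1]=[N:7]/C`: a nitrogen-nitrogen double bond in which N7 carries a methyl group and N1 carries a hydrogen. The second partner is `O[C:9](O)=[O:4]`: the carbon C9 is doubly bonded to O4 and bears two hydroxyl groups. The product is `C[N:7]1[NH:1][O:4][C:9]1(O)O`, a ring of four atoms made of N7, N1, O4 and C9, with both hydroxyl groups still on C9.

Which bonds have to change? N7-C9 forms and N1-O4 forms. N7-N1 drops to a single bond, and C9-O4 drops to a single bond as well. Nothing is cut apart.

What would you say from the structures alone? A forecaster who saw only the drawings reasoned as follows. The forecaster argued that the methyl group makes N7 the better nucleophile, so that N7 should attack C9 as the opening event. It reasoned that the two hydroxyl groups on C9 blunt that carbon as an electrophile, so the attack would have to go a long way before O4 takes on anionic character. The forecaster thought that N1-O4 would close only after that. The forecaster concluded that the transition state should therefore sit late on the path. It reasoned that nothing in the surroundings would steady the separated charge and that two good double bonds would be given up for a small ring, so it expected a high barrier. The forecaster pictured a flat stretch after the summit before the second bond shuts, so that the path would run in two stages.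

Now walk the path yourself. Two conventions are needed for that: unless something else is named, an energy here is an electronic energy at B3LYP-D3(BJ)/def2-SVP in the gas phase, and a barrier is counted from the complex of the two partners. Also, by bond order is meant the Wiberg bond order in the IAO basis.

Where do the four reacting atoms stand at the reactant end of the stretch? Watch the two new contacts: at 1% of the stretch of the path in which the bonds change the electronic energy at B3LYP-D3(BJ)/def2-SVP in the gas phase is 12.2 kcal/mol above the complex of the two partners, with N7-C9 at 2.19 Å (bond order 0.12), N1-O4 at 2.99 Å (0.01).

Keep your eye on the same two distances and go to the product end, where at 100% of that stretch the energy is 60.0 kcal/mol, with N7-C9 at 1.46 Å (bond order 0.92), N1-O4 at 1.62 Å (0.89).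

Between those ends lies the summit. How high is it? For the path's own summit the calculation finds a barrier in electronic energy above the complex of the two partners at B3LYP-D3(BJ)/def2-SVP in the gas phase that comes to 70.5 kcal/mol. A single-point energy on the same geometries yields a barrier in electronic energy above the complex of the two partners at ωB97M-V/def2-TZVP//B3LYP-D3(BJ)/def2-SVP in the gas phase that comes to 72.3 kcal/mol. On the height, then: the blind forecast of 45.0 kcal/mol for the barrier in electronic energy above the complex of the two partners at B3LYP-D3(BJ)/def2-SVP in the gas phase lies 25.5 kcal/mol under the calculated value.

Which of the two new bonds moves when? The blind forecast that N7-C9 would change before N1-O4 along the path holds: along the path N7-C9 changes before N1-O4.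

As for the place of the summit, the forecast that the transition state would be late holds: judged by how far the bond changes have come, the transition state is late.

One question is left, the shape of the path as a whole. The forecast that the path would run in two stages does not hold: the path has a single stage.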